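Two bonds have to be made in `C=C/[CH:9]=[N+:6](\C)[CH2-:8].CO[CH:1]=[CH2:2]>>C=C[C@H:9]1[N:6](C)[CH2:8][CH2:2][C@H:1]1OC`, namely C9-C1 and C8-C2. No bond is drawn as breaking, but C9-N6 drops to a single bond, and C1-C2 drops to a single bond as well. The step drawn here, read from left to right, is a 1,3-dipolar cycloaddition of an azomethine ylide to an alkene.

The dipole is `C=C/[CH:9]=[N+:6](/[CH2-:8])C`. Its N6 carries a formal positive charge and a methyl group, C8 is a methylene end with a formal negative charge, and C9, doubly bonded to N6, bears a vinyl group. The alkene is `[CH2:2]=[CH:1]OC`, whose C1 carries the methoxy group and whose C2 is a methylene end. The drawing joins C9 to C1 and C8 to C2. Going round the new ring one passes N6, C9, C1, C2 and C8, and N6 keeps its methyl group and bears no formal charge there. The product, `C=C[C@@H:9]1[C@H:1](OC)[CH2:2][CH2:8][N:6]1C`, is a five-membered ring holding one nitrogen atom, with vinyl and methoxy groups on neighbouring ring carbons. The drawing also fixes the configuration at C9 and at C1. The computed transition state is endo, with the methoxy group as the reference group, and its reacting atoms form a ring of five atoms.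

Two conventions apply from here on. Energies are given in electronic energy at B3LYP-D3(BJ)/def2-SVP in the gas phase, unless something else is named, and a barrier is counted from the complex of the two partners. Bond orders are Wiberg bond orders in the IAO basis. The path runs in one stage.

Where on the path does the transition state lie? The transition state lies at 36% of the stretch of the path in which the bonds change. The distances to read there are C9-C1 and C8-C2: once 36% of the stretch of the path in which the bonds change lies behind, the electronic energy at B3LYP-D3(BJ)/def2-SVP in the gas phase has come to 7.5 kcal/mol above the complex of the two partners; C9-C1 measures 2.53 Å (bond order 0.24), C8-C2 measures 2.26 Å (0.35). How far have the two forming bonds come at that point? Early or late is judged here by the bond orders: on average the two forming bonds have come 29% of their way at the transition state (early under 40%, late over 60%), which makes it early; the place on the way, in per cent of the stretch, is a second measure. How high is the barrier to closing the ring through C9-C1 and C8-C2? The calculation gives a barrier of 7.5 kcal/mol at B3LYP-D3(BJ)/def2-SVP in the gas phase, in electronic energy, above the complex of the two partners. Beside it stands a barrier of 9.1 kcal/mol at ωB97M-V/def2-TZVP//B3LYP-D3(BJ)/def2-SVP in the gas phase, in electronic energy, above the complex of the two partners.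

C9-C1 and C8-C2 are the distances to read once more: once 99% of the stretch of the path in which the bonds change lies behind, the electronic energy at B3LYP-D3(BJ)/def2-SVP in the gas phase has come to 35.6 kcal/mol below the complex of the two partners; C9-C1 measures 1.76 Å (bond order 0.85), C8-C2 measures 1.57 Å (0.97). The path goes on beyond the point at 99% of that stretch: the energy there is still 9.3 kcal/mol above the minimum at the product end of the path. The step carries a reaction energy of -44.9 kcal/mol at B3LYP-D3(BJ)/def2-SVP in the gas phase, in electronic energy, between the minima at the two ends of the path. For steps of this kind the more reliable ωB97M-V/def2-TZVP puts the reaction energy about 9 kcal/mol lower than B3LYP-D3(BJ)/def2-SVP does, which would make it about -54 kcal/mol for this step.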